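What can be read off the drawings before any energy is asked for? In `Br[C:1]#[N+:3][O-:8]` a bromine sits on C1, and C1, N3 and O8 stand in a row, with a formal positive charge on N3 and a negative one on O8. In `CC(C)/[CH:9]=[CH:5]/[N+](=O)[O-]` C9 carries an isopropyl group and C5 a nitro group, the two placed trans across the double bond. C1-C9 forms and O8-C5 forms, and the product `CC(C)[C@@H:9]1[C:1](Br)=[N:3][O:8][C@H:5]1[N+](=O)[O-]` holds a ring of five atoms.

How high would the climb be? The forecaster reasoned, mistakenly, that oxygen going to the nitro-bearing carbon would be the electronically natural pairing; polarity in fact pairs the nucleophilic oxygen with C9, the electrophilic carbon β to the nitro group. It thought that the bromine should not get in the way of the approach, and that the isopropyl group would cost something but not enough to matter. A barrier under that of a plain alkene was expected. For the reaction energy, the forecaster argued that two pi bonds would be traded for two sigma bonds, and it expected a strong release of energy.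

A barrier is a number only once its convention is fixed: what follows is electronic energy at ωB97M-V/def2-TZVP on geometries from B3LYP-D3(BJ)/def2-SVP in the gas phase wherever nothing else is named, with each barrier counted from the separated molecules. In that convention the saddle point stands at a barrier in electronic energy above the separated molecules at ωB97M-V/def2-TZVP//B3LYP-D3(BJ)/def2-SVP in the gas phase that comes to 9.7 kcal/mol. The blind forecast of 9.0 kcal/mol for the barrier in electronic energy above the separated molecules at ωB97M-V/def2-TZVP//B3LYP-D3(BJ)/def2-SVP in the gas phase lies 0.7 kcal/mol under the calculated value and counts as a hit. On the energy of the whole step, the blind forecast of -45.0 kcal/mol for the reaction energy in electronic energy between the separate, relaxed molecules of the two sides at ωB97M-V/def2-TZVP//B3LYP-D3(BJ)/def2-SVP in the gas phase lies 12.8 kcal/mol over the calculated value.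

What has to be known next is the kind of energy. Zero-point energy is the vibrational energy that a molecule keeps even in its lowest state. For that correction, going from electronic energy to electronic energy with zero-point energy at B3LYP-D3(BJ)/def2-SVP in the gas phase moves the barrier, counted from the separated molecules, by 0.7 kcal/mol, which counts as about the same. For the next kind, going from electronic energy to enthalpy at B3LYP-D3(BJ)/def2-SVP in the gas phase moves the barrier, counted from the separated molecules, by 0.1 kcal/mol, which counts as about the same. Free energy is another matter: the calculation gives a barrier in free energy (harmonic, 1 atm) above the separated molecules at ωB97M-V/def2-TZVP//B3LYP-D3(BJ)/def2-SVP in the gas phase that comes to 22.8 kcal/mol. With the low modes treated otherwise one finds a barrier in free energy (low modes after Grimme, 1 atm) above the separated molecules at ωB97M-V/def2-TZVP//B3LYP-D3(BJ)/def2-SVP in the gas phase that comes to 23.0 kcal/mol. With the other standard state comes a barrier in free energy (harmonic, 1 M) above the separated molecules at ωB97M-V/def2-TZVP//B3LYP-D3(BJ)/def2-SVP in the gas phase that comes to 20.9 kcal/mol.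

What does the choice of level do? Side by side, on the geometries optimised at B3LYP-D3(BJ)/def2-SVP, the saddle point's and those of the minima on both sides, the barrier in electronic energy above the separated molecules in the gas phase comes to 4.5 kcal/mol at B3LYP-D3(BJ)/def2-SVP, 11.1 kcal/mol at B3LYP/6-31G(d), 8.5 kcal/mol at M06-2X/6-31G(d), 5.1 kcal/mol at PBE0-D3(BJ)/def2-SVP and 9.7 kcal/mol at ωB97M-V/def2-TZVP. Which medium, finally? For the first, going from the gas phase to a conductor-like polarizable continuum model of acetonitrile at B3LYP-D3(BJ)/def2-SVP, in electronic energy, raises the barrier, counted from the separated molecules, by 1.4 kcal/mol. In the other model of the same solvent, going from the gas phase to the SMD (solvation model based on density) continuum model of acetonitrile at B3LYP-D3(BJ)/def2-SVP, in electronic energy, moves the barrier, counted from the separated molecules, by 0.6 kcal/mol, which counts as about the same. As for toluene, going from the gas phase to the SMD (solvation model based on density) continuum model of toluene at B3LYP-D3(BJ)/def2-SVP, in electronic energy, moves the barrier, counted from the separated molecules, by 1.0 kcal/mol, which counts as about the same.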